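Let us look at what is on the board before we reach for any energy. We have `C[C:2](C)=[N+:1]=[N-:8]` and `Brc1ccc(C[C:5]#[CH:9])cc1`. On the diazo compound, C2 carries two methyl groups, N1 sits in the middle, and the terminal N8 carries no substituent at all. On the alkyne, C9 is the terminal carbon and bears a hydrogen, while C5 bears the methylene that links it to the para-bromophenyl ring. The alkyne has two ends, so the diazo compound can join it in two ways, and each way makes two new bonds.

We call the first way the substituted carbon at carbon path: `C[C:2](C)=[N+:1]=[N-:8].Brc1ccc(C[C:5]#[CH:9])cc1>>C[C:2]1(C)[N:1]=[N:8][CH:9]=[C:5]1Cc1ccc(Br)cc1`. Here C2-C5 forms and N8-C9 forms, and the ring that results is `C[C:2]1(C)[N:1]=[N:8][CH:9]=[C:5]1Cc1ccc(Br)cc1`, with C2 beside C5. The second way is the substituted carbon at nitrogen path: `C[C:2](C)=[N+:1]=[N-:8].Brc1ccc(C[C:5]#[CH:9])cc1>>C[C:2]1(C)[N:1]=[N:8][C:5](Cc2ccc(Br)cc2)=[CH:9]1`. Here C2-C9 forms and N8-C5 forms, giving `C[C:2]1(C)[CH:9]=[C:5](Cc2ccc(Br)cc2)[N:8]=[N:1]1`, with C2 beside C9. In both products C2-N1 drops to a single bond and C5-C9 drops from a triple to a double bond. At the transition state of each path the reacting atoms form a ring of five atoms.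

What would one foresee from these drawings? The forecaster reasoned that C2 would be the nucleophilic end of the diazo compound. It reasoned that the empty orbital of the alkyne would have its larger coefficient on C9. The forecaster argued that the alkyl group on C5 should push the attack further toward C9. The two methyl groups on C2 should sit badly against the arm on C5. Slender N8 was thought to suit C5 well. The forecaster expected that the substituted carbon at nitrogen path would have the lower barrier.

Energies are given in electronic energy at ωB97M-V/def2-TZVP//B3LYP-D3(BJ)/def2-SVP in the gas phase and a barrier is counted from the separated molecules, unless something else is named. On the pair of barriers, the blind forecast that the substituted carbon at nitrogen path would have the lower barrier does not hold: the barrier in electronic energy above the separated molecules at ωB97M-V/def2-TZVP//B3LYP-D3(BJ)/def2-SVP in the gas phase on the substituted carbon at carbon path, 12.8 kcal/mol, and that on the substituted carbon at nitrogen path, 11.9 kcal/mol, are about the same.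

What do the two structures at the top of these barriers look like? Bond orders are Wiberg bond orders in the IAO basis and charges are IAO charges, at B3LYP-D3(BJ)/def2-SVP. Following C2 toward C5 and N8 toward C9, the optimised structure has 2.33 Å for C2-C5 and 2.27 Å for N8-C9 at the transition state of the substituted carbon at carbon path. Over on the other pairing, with C2 toward C9 and N8 toward C5, the calculation has 2.24 Å for C2-C9 and 2.39 Å for N8-C5 at the transition state of the substituted carbon at nitrogen path. As for the place of these structures along the reaction coordinate, the transition state is early in both paths.

Side by side on the board, the barrier in electronic energy above the separated molecules at ωB97M-V/def2-TZVP//B3LYP-D3(BJ)/def2-SVP in the gas phase of the substituted carbon at nitrogen path and that of the substituted carbon at carbon path lie 0.9 kcal/mol apart, which counts as about the same. The substituted carbon at nitrogen path and the substituted carbon at carbon path lie too close to name a winner.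

What can we see in the charges on the reacting atoms? The charge on C2 at the transition state of the substituted carbon at carbon path, 0.03 e, and that at the transition state of the substituted carbon at nitrogen path, 0.04 e, are about the same. At the terminal nitrogen, the charge on N8 at the transition state of the substituted carbon at carbon path, -0.11 e, is more positive than that at the transition state of the substituted carbon at nitrogen path, -0.14 e. Among the alkyne carbons, we find a charge of -0.08 e on C5 at the transition state of the substituted carbon at carbon path and a charge of -0.25 e on C9. Across the fork, the other path shows a charge of -0.06 e on C5 at the transition state of the substituted carbon at nitrogen path and a charge of -0.26 e on C9.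

Now we walk on to the two rings at the end of the paths: the reaction energy in electronic energy between the separate, relaxed molecules of the two sides at ωB97M-V/def2-TZVP//B3LYP-D3(BJ)/def2-SVP in the gas phase on the substituted carbon at carbon path, -60.8 kcal/mol, and that on the substituted carbon at nitrogen path, -61.0 kcal/mol, are about the same. To close the board, the barrier in electronic energy above the separated molecules at B3LYP-D3(BJ)/def2-SVP in the gas phase on the substituted carbon at carbon path, 9.5 kcal/mol, and that on the substituted carbon at nitrogen path, 8.9 kcal/mol, are about the same.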